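`CC(C)C/[CH:2]=[CH:4]\[O:6][CH2:5][CH:9]=[CH2:7]`

I start with the ring in which the bonds change. At the saddle point the reacting atoms C2, C4, O6, C5, C9 and C7 form a ring of six atoms, and its shape is a chair. I read the rest off the starting structure `CC(C)C/[CH:2]=[CH:4]\[O:6][CH2:5][CH:9]=[CH2:7]`. It is an open chain. O6 joins C4 on one side and C5 on the other. C2 and C4 share a double bond. C9 and C7 share a double bond at the other end of the chain.

Now the product, `CC(C)C[C@@H:2]([CH2:7][CH:9]=[CH2:5])[CH:4]=[O:6]`. I go bond by bond. C2-C7 forms. O6-C5 breaks. C4-O6 rises to a double bond, so an aldehyde group appears. C5-C9 rises to a double bond. C2-C4 drops to a single bond. C9-C7 drops to a single bond. That makes one bond formed, one bond broken and four bonds that change their order. C2 now carries the isobutyl group, the aldehyde carbon C4 and the allyl chain, and it is a stereocentre.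

Good. The step is clear. What does it cost? Before any energy I fix the convention: energies are given in electronic energy at B3LYP-D3(BJ)/def2-SVP in the gas phase, unless something else is named, and a barrier is counted from the reactant at its lowest located minimum. The saddle point and both minima were optimised at that level, and every other level is a single point on those structures. For the climb the calculation finds a 26.2 kcal/mol barrier in electronic energy above the reactant at its lowest located minimum at B3LYP-D3(BJ)/def2-SVP in the gas phase. For the two sides it yields a reaction energy of -16.3 kcal/mol in electronic energy between the separate, relaxed molecules of the two sides at B3LYP-D3(BJ)/def2-SVP in the gas phase.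

How far does the number differ at another level? Which way does each shift go? I leave both questions open and take the levels one by one.

I begin with the level that lacks the dispersion term. Here I find a 30.4 kcal/mol barrier in electronic energy above the reactant at its lowest located minimum at B3LYP/def2-SVP//B3LYP-D3(BJ)/def2-SVP in the gas phase. As for the shift, going from B3LYP-D3(BJ)/def2-SVP to B3LYP/def2-SVP//B3LYP-D3(BJ)/def2-SVP, in electronic energy in the gas phase, raises the barrier, counted from the reactant at its lowest located minimum, by 4.2 kcal/mol. The two sides are linked by a reaction energy of -14.0 kcal/mol in electronic energy between the separate, relaxed molecules of the two sides at B3LYP/def2-SVP//B3LYP-D3(BJ)/def2-SVP in the gas phase.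

Next I keep the dispersion term and change the basis set. This single point has a 24.4 kcal/mol barrier in electronic energy above the reactant at its lowest located minimum at B3LYP-D3(BJ)/6-31G(d)//B3LYP-D3(BJ)/def2-SVP in the gas phase. Against the geometry's own level, going from B3LYP-D3(BJ)/def2-SVP to B3LYP-D3(BJ)/6-31G(d)//B3LYP-D3(BJ)/def2-SVP, in electronic energy in the gas phase, lowers the barrier, counted from the reactant at its lowest located minimum, by 1.8 kcal/mol. With it comes a reaction energy of -17.0 kcal/mol in electronic energy between the separate, relaxed molecules of the two sides at B3LYP-D3(BJ)/6-31G(d)//B3LYP-D3(BJ)/def2-SVP in the gas phase.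

Now the other functional, with two basis sets in turn. I take the Pople-type basis set and get a 31.3 kcal/mol barrier in electronic energy above the reactant at its lowest located minimum at M06-2X/6-311+G(d,p)//B3LYP-D3(BJ)/def2-SVP in the gas phase. In the computed comparison, going from B3LYP-D3(BJ)/def2-SVP to M06-2X/6-311+G(d,p)//B3LYP-D3(BJ)/def2-SVP, in electronic energy in the gas phase, raises the barrier, counted from the reactant at its lowest located minimum, by 5.1 kcal/mol. Beside it stands a reaction energy of -16.4 kcal/mol in electronic energy between the separate, relaxed molecules of the two sides at M06-2X/6-311+G(d,p)//B3LYP-D3(BJ)/def2-SVP in the gas phase.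

One level is left. It brings a 32.2 kcal/mol barrier in electronic energy above the reactant at its lowest located minimum at M06-2X/def2-TZVP//B3LYP-D3(BJ)/def2-SVP in the gas phase. For this pair of levels, going from B3LYP-D3(BJ)/def2-SVP to M06-2X/def2-TZVP//B3LYP-D3(BJ)/def2-SVP, in electronic energy in the gas phase, raises the barrier, counted from the reactant at its lowest located minimum, by 6.0 kcal/mol. I close the round with a reaction energy of -14.9 kcal/mol in electronic energy between the separate, relaxed molecules of the two sides at M06-2X/def2-TZVP//B3LYP-D3(BJ)/def2-SVP in the gas phase.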